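I take the step as drawn: `[H]/N=[CH:7]\[CH:1](C)[C:4](=O)[O:3]C>>C[CH:1]=[C:4]=O.[H]/N=[CH:7]\[O:3]C`. The forecaster thought of a fragmentation: one molecule should fall apart into two.

I check that against the drawing, atom by atom. C1 carries a methyl group and is bonded to C7 and to C4. C7 is the imine carbon, and its double bond to nitrogen stands on both sides of the arrow. C4 is the ester carbon, and O3 is its methoxy oxygen. On the right, O3 sits on C7 and keeps its methyl group. C1 stays joined to C4, and C4 keeps its carbonyl oxygen, now at the end of a ketene. I can commit to the list of changes. C7-O3 forms. C1-C7 and C4-O3 break. C1-C4 rises to a double bond. The reacting atoms C1, C4, O3 and C7 make a ring of four atoms at the transition state.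

The forecaster reasoned that four centres in one ring should overlap poorly and cost energy. It reasoned that charge separation should repay only part of that cost. It pictured negative charge gathering on the C1-C4 end and C7 turning electrophilic as O3 crossed over. It judged that one molecule splitting into two should be distinctly uphill. It concluded that the transition state should look like the products. The forecaster expected a late transition state, with C4-O3 largely broken and C7-O3 already short. It guessed a figure for each of those two lengths and one for the barrier.

Now the calculation. I take the geometry first, one bond at a time, and I start with the new bond. The computed path ends with C7-O3 measuring 1.35 Å at the product end of the path. Stepping back along the path, I reach C7-O3 measuring 1.68 Å at the transition state. The forecast of 1.75 Å for C7-O3 was 0.07 Å too long, which counts as a hit.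

I commit to that and move on to C4-O3, the bond that O3 gives up. The path opens with C4-O3 measuring 1.34 Å at the reactant end of the path. Walking up to the saddle, I reach C4-O3 measuring 1.63 Å at the transition state. The forecast of 2.05 Å for C4-O3 was 0.42 Å too long.

Then C1-C7, the other bond that breaks. I start from C1-C7 measuring 1.53 Å at the reactant end of the path. The walk to the saddle brings C1-C7 measuring 2.19 Å at the transition state.

Lengths are done. I turn to the bonding itself. By bond order is meant the Wiberg bond order in the IAO basis, by charge the IAO charge, at B3LYP-D3(BJ)/def2-SVP. The two carbon-oxygen bonds stand at a bond order of 0.55 for C7-O3 at the transition state and a bond order of 0.58 for C4-O3. The two carbon-carbon bonds stand at a bond order of 0.33 for C1-C7 and a bond order of 1.30 for C1-C4.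

How far has each bond come? C7-O3 has made 52% of its change in bond order, and C4-O3 has made 47% of its change in bond order. At the transition state, C7-O3 and C4-O3 are about equally far along. C1-C7 has made 67% of its change in bond order at the transition state. The three forming and breaking bonds have made 55% of their change in bond order on average. Along the path the bonds change in one stage. The blind forecast that the transition state would be late does not hold: the transition state is central.

Only the energy remains. Unless something else is named, an energy here is an electronic energy at ωB97M-V/def2-TZVP on geometries from B3LYP-D3(BJ)/def2-SVP in the gas phase, and a barrier is counted from the minimum at the reactant end of the path. The split into two molecules carries a 33.8 kcal/mol reaction energy in electronic energy between the minima at the two ends of the path at ωB97M-V/def2-TZVP//B3LYP-D3(BJ)/def2-SVP in the gas phase. The climb to the ring of four atoms comes out as a barrier of 81.3 kcal/mol in electronic energy above the minimum at the reactant end of the path at ωB97M-V/def2-TZVP//B3LYP-D3(BJ)/def2-SVP in the gas phase. The blind forecast of 48.0 kcal/mol for the barrier in electronic energy above the minimum at the reactant end of the path at ωB97M-V/def2-TZVP//B3LYP-D3(BJ)/def2-SVP in the gas phase was 33.3 kcal/mol too low.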